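Notes to self on this step, reading off `[H]/N=[C:5](/[N:4]=[C:6](C)[CH3:2])[CH3:3]`. C5 carries three things: the methyl carbon C3, an imine nitrogen with its own hydrogen, and N4. N4 is doubly bonded to C6, and C6 carries two methyl groups, one of which is C2 with H2 on it. The products are methane, `[CH4:3]`, and the cumulated fragment `C[C:6]([N:4]=[C:5]=N)=[CH2:2]`.

Bookkeeping from the drawings. C3-H2 forms. C2-H2 breaks and C3-C5 breaks. C2-C6 rises to a double bond, C6-N4 drops to a single bond, and C5-N4 rises to a double bond. The reacting atoms H2, C2, C6, N4, C5 and C3 make up a ring of six atoms at the transition state.

What would one expect with no numbers at hand? The forecaster mistook the C2 methyl group, which is α to an imine, for an unactivated one, and reasoned that breaking a carbon-carbon single bond while pulling a hydrogen off that methyl should be costly. It reasoned that no heteroatom lone pair would assist the hydrogen transfer, and it thought the product fragments would gain nothing much from conjugation with each other. The forecaster argued that the carbon-carbon bond is weak next to the carbon-hydrogen bond being made, so it should stretch readily once N4 takes on double-bond character toward C5. The forecaster expected the cleavage of C3-C5 to be further along at the saddle point than the making of C3-H2. It pictured H2 roughly between its two carbons.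

The saddle point and the energies are the RGD1 data set's: electronic energies at B3LYP-D3/TZVP in the gas phase, each side as the set optimised it, each molecule on its own. The set assigned the saddle point to this reaction with a trained classifier and reports no path followed from it at a DFT level. Bond orders (Wiberg, IAO basis) and IAO charges are ours, at B3LYP-D3(BJ)/def2-SVP on the set's geometries.

How long are the three forming and breaking bonds? The optimised saddle point has C3-H2 at 1.51 Å and C2-H2 at 1.32 Å and C3-C5 at 2.28 Å at the transition state. For the stretched carbon-carbon distance: the forecast of 2.15 Å for C3-C5 was 0.13 Å too short, which counts as a hit. The forecast of 1.45 Å for C3-H2 was 0.06 Å too short, which counts as a hit.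

How far has each bond come? By bond order, C3-C5 has made 65% of its change in bond order, and C3-H2 has made 39% of its change in bond order. The hydrogen's old bond comes next: C2-H2 has made 45% of its change in bond order. Setting cleavage against the new bond to hydrogen: the forecast that C3-C5 would be further along than C3-H2 at the transition state holds: at the transition state, C3-H2 is less advanced than C3-C5; by the shares of their change, 65% for C3-C5 and 39% for C3-H2. Over the whole set, the three forming and breaking bonds have made 49% of their change in bond order on average, and the transition state is central.

How high is it? The calculation gives a barrier of 74.2 kcal/mol above the reactant. As to that height, the blind forecast of 68.0 kcal/mol for the barrier was 6.2 kcal/mol too low. Comparing the two sides yields a reaction energy that comes to 16.7 kcal/mol. The way back from methane and its partner has a reverse barrier of 57.5 kcal/mol above the separate products.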